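`[NH2:2][c:8]1[c:7]([n:3]cc(n1)NC(c1c(C)noc1)=O)-[c:4]1[c:9]([Cl:5])c(cc([cH:1]1)Cl)Cl`

The molecule has a chlorinated benzene ring joined by the single bond C4-C7 to a pyrazine ring, and that pyrazine carries an amino group on C8. On its opposite edge an amide nitrogen links the pyrazine to the carbonyl carbon of the amide, and that carbonyl carbon sits on an isoxazole ring bearing a methyl group. The structure is this: `[NH2:2][c:8]1[c:7]([n:3]cc(n1)NC(c1c(C)noc1)=O)-[c:4]1[c:9]([Cl:5])c(cc([cH:1]1)Cl)Cl`. The geometries and energies rest on OrbMol v2, which is a neural network potential. The moving part is the bond C4-C7, and the rings turn about it while every bond stays in place. No bond forms or breaks: this is a turn around the bond linking two aromatic rings, through the flat form. Next to the axis, C1 bears a hydrogen, C9 bears a chlorine, N3 is bare and C8 bears an amino group. In the flat form C9 lines up with N3, and C1 with C8. A second flat form, C9 beside C8, was left out.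

The forecaster, given only the drawing and the motion, first noticed that each ring offered a heavy flank and a light one. It reasoned that the flat form named here was the easier of the pair, for it set large against small, with Cl5 beside bare N3 and H1 beside the amino group, whereas chlorine against amino would have been far worse. It still charged this form a cost, from Cl5 meeting the lone pair on N3 in both contact and electrostatic repulsion, and from H1 pressing on the amino nitrogen and H2, which tilted the amino group and splayed the outer angles. It allowed a little payback from conjugation regained in the plane, though the electron-poor chlorinated ring kept that gain modest. It pictured the starting minimum well out of plane on account of the chlorine beside the axis, perhaps helped by an amino hydrogen leaning towards the phenyl face, which added to the barrier. It set aside the remote carboxamide and the meta chlorines as minor, and it settled on a moderate barrier, below that of an all-carbon biaryl with a comparable ortho chlorine.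

The potential stands in for ωB97M-V in def2-TZVPD. How high does the passage climb? The scale is gas-phase electronic energy, from the starting minimum. The calculation yields a barrier of 14.2 kcal/mol. The path began from one starting conformer. For the barrier the guess was 6.0 kcal/mol, 8.2 kcal/mol too low. End minus start is 0.5 kcal/mol, too little to call one the lower.

What happens to the geometry along the way? The angle between the two ring planes reads 10° at the saddle point, against about 70° in the form it leaves and about 70° in the form it reaches. The guess for the twist at the start, 58°, lay about 12° too narrow. The dihedral angle C9-C4-C7-C8 is -170° at the saddle point. Where C9 passes N3, the nearest approach is Cl5···N3 at 2.79 Å. Where C1 passes C8, the nearest approach is H1···H2 at 1.79 Å. In the form it leaves the angle C9-C4-C7 is 122°, at the transition state 123°, in the form it reaches 121°. C4-C7 is 1.50 Å at the transition state, against 1.49 Å in the form it leaves and 1.49 Å in the form it reaches.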